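`C[CH:4]=O.CC(C)(N)[CH:5]=[CH2:9]`

Bonds to keep an eye on, made and broken: C9-C4, C5-H4 and C4-H4, all in `C[CH:4]=O.CC(C)(N)[CH:5]=[CH2:9]>>CC(C)(N)[CH2:5][CH2:9][C:4](C)=O`. The steps classed with this one are steps that start from two molecules, taken from a public data set and computed anew; they share one pattern of bonds with it: a carbon-carbon bond forms, a carbon-hydrogen bond forms, a carbon-hydrogen bond breaks and a carbon-carbon double bond becomes a single bond. For the class it counts which bonds change and which of them share an atom, nothing else in the molecules; no member has more than 10 non-hydrogen atoms. Two molecules meet here. Acetaldehyde, `C[CH:4]=O`, has the carbonyl carbon C4, which carries a methyl group, a doubly bonded oxygen and the aldehyde hydrogen H4. The partner, `[CH2:9]=[CH:5]C(C)(C)N`, is a terminal alkene: C9 is the methylene end, with two hydrogens, and C5 is the inner alkene carbon, with one hydrogen and a quaternary carbon that holds two methyl groups and an amino group. The aldehyde hydrogen changes partners: C4-H4 breaks and C5-H4 forms, which puts H4 on the inner alkene carbon, next to the quaternary carbon. The two carbon skeletons join at the terminal alkene carbon, where C9-C4 forms, and C5-C9 drops to a single bond. At the saddle point the reacting atoms C4, H4, C5 and C9 form a ring of four atoms. The product, `C[C:4](=O)[CH2:9][CH2:5]C(C)(C)N`, is a ketone: C4 now bears the methyl group, the oxygen and C9, and C5 and C9 are both methylene carbons, with the former H4 on C5. Counted from the separated molecules: electronic energies, gas phase, geometries from B3LYP-D3(BJ)/def2-SVP throughout. The barrier of this step: 44.1 kcal/mol at B3LYP-D3(BJ)/def2-SVP; 47.4 kcal/mol at ωB97M-V/def2-TZVP; the move, +3.3 kcal/mol. The 86 steps of its class computed alike show +3.6 kcal/mol in the median for that change, eight of ten between +1.1 kcal/mol and +5.8 kcal/mol: this step lies inside that span. What carries over to a next step computed alike is the barrier at B3LYP-D3(BJ)/def2-SVP plus the class's median, with an allowance of 2.5 kcal/mol, as an estimate of the barrier at ωB97M-V/def2-TZVP: the sum lay that near in eight of ten or more of the steps counted. With nothing added this step's barriers at B3LYP-D3(BJ)/def2-SVP and at ωB97M-V/def2-TZVP lie 3.3 kcal/mol apart; the sum with the median, 47.7 kcal/mol, is 0.3 kcal/mol off, within the allowance. The 86 steps counted include this step.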